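`N#C[C@@H:6]1[C:4](=O)[CH:8]=[C:3]1c1ccncc1`

C4-C6 is the bond that has to break in `N#C[C@@H:6]1[C:4](=O)[CH:8]=[C:3]1c1ccncc1>>N#C/[CH:6]=[C:3](/c1ccncc1)[CH:8]=[C:4]=O`, and no bond has to form between atoms that start apart. The step drawn here, read from left to right, is an electrocyclic ring opening of a cyclobutenone to a vinylketene.

The starting material has a four-membered ring. In that ring, C4 carries the carbonyl oxygen, C6 carries the cyano group and one hydrogen, C3 carries the pyridyl group, and C8 carries one hydrogen. Reading the drawing from left to right, C3-C6 rises to a double bond, C4-C8 rises to a double bond, and C8-C3 drops to a single bond. On the right, the cyano group stays on C6, and C4 is the ketene carbon, doubly bonded to C8 and to its oxygen.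

A chemist looking at this pair of drawings has a few plain questions. How long is C4-C6 at the transition state? How far have the neighbouring bonds moved? How is charge shared between C4 and C6 as they part? And what does the step cost?

The optimised structure has C4-C6 at 1.60 Å at the reactant end of the path, and the path reaches C4-C6 at 2.16 Å at the transition state. By bond order is meant the Wiberg bond order in the IAO basis, by charge the IAO charge, at B3LYP-D3(BJ)/def2-SVP. The breaking bond stands at a bond order of 0.37 for C4-C6 at the transition state, and C4-C6 has made 61% of its change in bond order. Around it the ring carbons show a bond order of 1.29 for C4-C8, a bond order of 1.19 for C3-C6 and a bond order of 1.44 for C8-C3. Where does that place the saddle point between the two drawings? The transition state is late, and the path runs in one stage.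

For the two ends of the breaking bond, the calculation has a charge of 0.39 e on C4 at the reactant end of the path and a charge of -0.21 e on C6. Set beside these stand a charge of 0.44 e on C4 at the transition state and a charge of -0.29 e on C6.

Now the cost. Here the level is ωB97M-V/def2-TZVP//B3LYP-D3(BJ)/def2-SVP in the gas phase, energies are told in electronic energy and a barrier is measured from the minimum at the reactant end of the path, save where something else is named. The step has to clear a 24.2 kcal/mol barrier above the minimum at the reactant end of the path, in electronic energy at ωB97M-V/def2-TZVP//B3LYP-D3(BJ)/def2-SVP in the gas phase. For the end of the step, the calculation arrives at a reaction energy that comes to -4.3 kcal/mol between the minima at the two ends of the path, in electronic energy at ωB97M-V/def2-TZVP//B3LYP-D3(BJ)/def2-SVP in the gas phase.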